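Which groups sit on or next to the reacting atoms? You read that off the reaction as drawn: `CO/[CH:1]=[CH:6]/[CH:3]=[CH2:9].C=CC(=O)[CH:2]=[CH2:7]>>C=CC(=O)[C@H:2]1[CH2:9][CH:3]=[CH:6][C@@H:1](OC)[CH2:7]1`. As drawn, from left to right, this step is a Diels-Alder reaction. Take `[CH2:9]=[CH:3]/[CH:6]=[CH:1]/OC`. It is the diene, a chain of four carbons in the order C1, C6, C3, C9, with C6-C1 and C9-C3 drawn as double bonds. C1 carries a methoxy group through its oxygen, and C9 is a bare methylene end. And the partner, `C=CC(=O)[CH:2]=[CH2:7]`? It is a ketone with a vinyl group on each side of the carbonyl carbon. One of these vinyl groups reacts: C2 is bonded to the carbonyl carbon, and C7 is the methylene end. What changes? Two bonds form, C9-C2 and C1-C7. C6-C1, C9-C3 and C2-C7 each drop to a single bond, and C3-C6 rises to a double bond. The product holds a new six-membered ring, in which C1 bears the methoxy group and C2 bears the carbonyl group. At the saddle point the reacting atoms form a ring of six atoms, and the shape is endo, with the ketone's carbonyl group s-cis to the reacting C2-C7 double bond. B3LYP-D3(BJ)/def2-SVP, gas phase, for energies, geometries and harmonic frequencies alike; in this class two molecules meet at the saddle point, and both barriers count from the separated molecules. The zero-point energy is the vibrational energy left at absolute zero; the saddle point's share less the starting point's is added to the electronic barrier. +1.8 kcal/mol: that is the correction of this step, whose barrier is 10.5 kcal/mol in electronic energy and 12.3 kcal/mol with zero-point energy. Four in five of 3,922 counted steps of the class show a correction from +1.3 kcal/mol to +2.1 kcal/mol, median +1.7 kcal/mol; this step's correction lies inside that range. A margin of 0.4 kcal/mol around the electronic barrier plus 1.7 kcal/mol took in at least four in five of these steps: keep it for a further step. This step's own sum, 12.2 kcal/mol, misses the computed 12.3 kcal/mol by 0.1 kcal/mol: inside the margin.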